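`COc1ccc(/[C:6](=[CH:3]/[CH:8]=[N:2]/C)[CH3:5])cc1>>COc1ccc([C:6](/[CH:3]=[CH:8]\[NH:2]C)=[CH2:5])cc1`

`C/[N:2]=[CH:8]/[CH:3]=[C:6](/[N+](=O)[O-])[CH3:5]>>C[NH:2]/[CH:8]=[CH:3]\[C:6]([N+](=O)[O-])=[CH2:5]`

As drawn, from left to right, either reaction is a [1,5] sigmatropic shift of hydrogen from a methyl group, cis to the imine carbon and facing the lone pair of nitrogen, to the nitrogen of a 1-azadiene, giving a dienamine.

The two structures differ at one position: C6 carries a 4-methoxyphenyl group in the 4-methoxyphenyl member and a nitro group in the nitro member. In the 4-methoxyphenyl member, a carbon of the benzene ring is bonded to C6, and the methoxy group stands para to that carbon. In the nitro member, the nitrogen of the group is bonded directly to C6; it bears a formal positive charge, and one oxygen bears a formal negative charge. The rest of each reactant is the same open chain: N2, which carries a methyl group, is double-bonded to C8, C8 is bonded to C3, and C3 is double-bonded to C6. C6 also holds the methyl carbon C5, which carries H5. In both members, the H5-C5 bond breaks and the H5-N2 bond forms. The C8-N2 bond drops to a single bond, the C3-C8 bond rises to a double bond, the C6-C3 bond drops to a single bond, and the C5-C6 bond rises to a double bond. The changed group therefore sits next to C5, the atom that loses H5. Each product is a dienamine with the former H5 on N2, a methylene end at C5, and the changed group still on C6.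

Which barrier is the lower is said only for gaps over 1.0 kcal/mol; a barrier means, for both members, the height above the reactant at its lowest located minimum; the barriers are given in electronic energy, in the gas phase; both levels use one set of geometries, optimised at B3LYP-D3(BJ)/def2-SVP.

For the 4-methoxyphenyl member the barrier at M06-2X/def2-TZVP is 29.1 kcal/mol, for the nitro member it is 30.5 kcal/mol; the gap is 1.4 kcal/mol, and the lower barrier is the 4-methoxyphenyl member's.

At ωB97M-V/def2-TZVP the barrier is 29.7 kcal/mol for the 4-methoxyphenyl member and 31.0 kcal/mol for the nitro member, a gap of 1.3 kcal/mol with the 4-methoxyphenyl member as the lower.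

The change from M06-2X/def2-TZVP to ωB97M-V/def2-TZVP moves the 4-methoxyphenyl member's barrier by +0.6 kcal/mol and the nitro member's by +0.5 kcal/mol: the gap (the nitro member's barrier less the 4-methoxyphenyl member's) goes from +1.4 kcal/mol to +1.3 kcal/mol and so moves by 0.1 kcal/mol.

Among 97 counted pairs that 87 reactions of the class form, by size, the median move is 0.6 kcal/mol for a barrier and 0.2 kcal/mol for a gap, and eight gaps of ten move by 0.5 kcal/mol or less; among the 62 pairs with a called gap at M06-2X/def2-TZVP the order is the same at ωB97M-V/def2-TZVP for 59, the other way round for none and too close to call for 3; the count takes in this pair too.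

For a further pair of this class, the gap at M06-2X/def2-TZVP carries over to ωB97M-V/def2-TZVP as it is, within 0.5 kcal/mol in eight cases of ten; a single barrier is another matter: its median move, 0.6 kcal/mol, is at least twice the gap's, 0.2 kcal/mol; these numbers are on the change of level alone, not on how true either level is.

This pair's gap moves by 0.1 kcal/mol, within the allowance of 0.5 kcal/mol; the 4-methoxyphenyl member has the lower barrier at M06-2X/def2-TZVP and at ωB97M-V/def2-TZVP alike: the order holds.

How often such an estimate holds was counted on some computed cases of the class; for further cases it may hold less often.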